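Notes for later. At the reactant end of the path there are two separate molecules, and neither of the new bonds exists yet. One is `COC(=O)[C:2](C)=[N+:3]=[N-:5]`: C2 carries a methyl group and the methyl ester group, and from C2 the chain runs on through N3 to the terminal N5. N3 bears the formal positive charge, N5 the formal negative charge. The other is `C[C:4]#[C:1]c1ccoc1`: C4 and C1 share the triple bond, C4 carries a methyl group, and C1 carries the furan ring.

The whole change as drawn: `COC(=O)[C:2](C)=[N+:3]=[N-:5].C[C:4]#[C:1]c1ccoc1>>COC(=O)[C@@:2]1(C)[N:3]=[N:5][C:1](c2ccoc2)=[C:4]1C`

As drawn, from left to right, this step is a 1,3-dipolar cycloaddition of a diazo compound to an alkyne.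

Reading the two sides against each other, two bonds form: C2-C4 and N5-C1. The product, `COC(=O)[C@@:2]1(C)[N:3]=[N:5][C:1](c2ccoc2)=[C:4]1C`, holds a five-membered ring made of C2, N3, N5, C1 and C4. C2-N3 drops to a single bond. C4-C1 goes from the drawn triple bond to a double bond. C2 now has four single bonds, to N3, to C4, to the methyl group and to the ester carbon, and it is a stereocentre. The formal charges on N3 and N5 are gone from the drawing. The furan ring and the ester group stay as they are drawn.

Two conventions to keep straight for the path. Unless something else is named, barriers are counted from the complex of the two partners and given in electronic energy, in the gas phase, at B3LYP-D3(BJ)/def2-SVP. Also, by bond order is meant the Wiberg bond order in the IAO basis, by charge the IAO charge.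

The atoms to watch are C2 and C4 on one side, N5 and C1 on the other. 2% into the stretch of the path in which the bonds change, the electronic energy at B3LYP-D3(BJ)/def2-SVP in the gas phase stands at 17.5 kcal/mol above the complex of the two partners; C2-C4 is 2.65 Å long (bond order 0.05), N5-C1 is 2.55 Å long (0.06).

Where does the transition state lie? The transition state lies at 34% of the stretch of the path in which the bonds change. There the reacting atoms form a ring of five atoms, C2, N3, N5, C1 and C4, and the ester group on C2 is s-trans: its carbonyl oxygen is on the side of its bond to C2 away from the C2-N3 double bond.

How high is that saddle point? The calculation gives a 25.3 kcal/mol barrier in electronic energy above the complex of the two partners at B3LYP-D3(BJ)/def2-SVP in the gas phase. Right beside it goes a 26.6 kcal/mol barrier in electronic energy above the complex of the two partners at ωB97M-V/def2-TZVP//B3LYP-D3(BJ)/def2-SVP in the gas phase.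

How far have the forming bonds moved in bond order at that saddle point? At the transition state the two forming bonds stand, on average, at 28% of their change in bond order; under 40% counts as early and over 60% as late, so it is early; the per cent of the stretch measures something else, the place on the way. Along the path the bonds change in one stage.

Back to C2-C4 and N5-C1, on the descent. 97% into the stretch of the path in which the bonds change, the electronic energy at B3LYP-D3(BJ)/def2-SVP in the gas phase stands at 22.0 kcal/mol below the complex of the two partners; C2-C4 is 1.59 Å long (bond order 0.94), N5-C1 is 1.56 Å long (0.98).

From the point at 97% of that stretch the energy has 13.7 kcal/mol yet to fall to the minimum at the product end of the path. The step as a whole has a -35.7 kcal/mol reaction energy in electronic energy between the minima at the two ends of the path at B3LYP-D3(BJ)/def2-SVP in the gas phase.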